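How far along its path does the saddle point of this step lie, and where does that stand among the steps of its class? The path starts at its reactant end, where no bond has started to change, and the whole step is drawn as `CC(=O)OC[C@H]1[C@H](C)[C@@H:4]2[N:5]=[N:2][C@H:1]1[CH:3]=[N:9]2>>CC(=O)OC[C@H]1[C@H](C)[CH:4]=[N:9][CH:3]=[CH:1]1.[N:2]#[N:5]`. The step drawn here, read from left to right, is a retro-Diels-Alder loss of dinitrogen from the bicyclic adduct of an azine and an alkene.

The reactant is a bicyclic molecule whose two bridgehead carbons, C1 and C4, are joined by three bridges of two atoms each. One bridge is the nitrogen pair N2 and N5, joined by a double bond, with N2 on C1 and N5 on C4. A second bridge is the pair C3 and N9, also joined by a double bond, with C3 on C1 and N9 on C4. The third bridge is a pair of saturated ring carbons. Any two bridges close a six-membered ring, so the molecule holds three such rings.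

C1, C3 and C4 each bear one hydrogen, and N2, N5 and N9 bear nothing beyond their ring bonds. The saturated carbon next to C1 bears a hydrogen and a methylene link to the oxygen of an acetate ester. The saturated carbon next to C4 bears a hydrogen and a methyl group. Each bridgehead thus has one substituted carbon beside it, and both substituents stand one atom away from the labelled atoms.

Two bonds break in this step: C1-N2 and N5-C4. Each of them runs from a bridgehead carbon to a nitrogen of the same bridge. The nitrogen pair leaves as dinitrogen, `[N:2]#[N:5]`. N2-N5 rises to a triple bond. In the ring left behind, C1-C3 rises to a double bond, C4-N9 rises to a double bond, and N9-C3 drops to a single bond. C1 and C4 each hold four neighbours in the reactant and three in the product.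

The other product, `CC(=O)OC[C@@H]1[CH:1]=[CH:3][N:9]=[CH:4][C@H]1C`, is a six-membered ring of five carbons and N9. Its ring runs through C1, C3, N9 and C4 and then through the two saturated carbons. The ester side chain still stands next to C1, now doubly bonded to C3, and the methyl group still stands next to C4, now doubly bonded to N9.

Counted from the minimum at the reactant end of the path, the energies are electronic, at B3LYP-D3(BJ)/def2-SVP in the gas phase; how far a bond has come is measured by the share made of its change in Wiberg bond order from end to end of the path. The barrier comes to 7.8 kcal/mol, the reaction energy to -30.8 kcal/mol. At the saddle point C1-N2 measures 1.87 Å (bond order 0.55) and N5-C4 measures 1.80 Å (bond order 0.58). The 376 steps of its class, computed alike, have a median of 39% for how far the two breaking bonds have come at the saddle point, and eight of ten lie between 36% and 42%; here it is 39% on the mean: this step lies inside that span. Of these steps the half with a reaction energy of -35.3 kcal/mol or under has its saddle points at a median of 38%, the other half at 39%: within a point of each other: in this class the two halves do not part; this step is of the less downhill half. Beside two other classes computed alike, from the most downhill on, each with its median reaction energy and the median of how far the bonds have come at its saddle points: this step's class, 376 steps: -35.3 kcal/mol, 39%; a Claisen-type [3,3]-sigmatropic rearrangement of an allyl vinyl or allyl aryl ether, sulfide or amine, 2,211 steps: -16.3 kcal/mol, 44%; a 1,5-shift of an acyl group between the two oxygens of an enol ester of a 1,3-dicarbonyl compound, 213 steps: +0.2 kcal/mol, 50%. A next step of this step's class has 3 points to allow for around the class's median: eight of ten or more of its steps keep within that.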